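The question is how high the barrier of the step `CC(C)(C)O[C:4]1=[CH:3][O:1][C@H:7]1C>>CC(C)(C)O/[C:4](=[CH:7]\C)[CH:3]=[O:1]` comes out at three levels of theory, and how far those numbers differ.

The answer starts from the drawn reactant. A tert-butoxy group sits on C4 through its oxygen, C3 carries one hydrogen, and C7 carries a methyl group and one hydrogen. The reactant has a four-membered ring of one oxygen and three carbons. Going round it, O1 is bonded to C3, C3 to C4 by a double bond, C4 to C7, and C7 back to O1.

As drawn, from left to right, this step is a four-electron ring opening of a 2H-oxete.

Setting the two sides against each other gives the bond changes. O1-C7 breaks. O1-C3 rises to a double bond, and C3 ends up as an aldehyde carbon. C4-C7 rises to a double bond, with the tert-butoxy group on C4 and the methyl group on C7. C3-C4 drops to a single bond. The product is open-chain.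

The saddle point and the minima on both sides were optimised at B3LYP-D3(BJ)/def2-SVP. On those structures, M06-2X/6-311+G(d,p) and ωB97X-D/def2-TZVP enter as single points. Three things are open. What barrier belongs to the level of the optimisation? What do the two single points give for the same saddle point? And how far does each of them stand from the level of the optimisation?

For the energies, barriers are counted from the reactant at its lowest located minimum; unless something else is named they are given in electronic energy, in the gas phase, at B3LYP-D3(BJ)/def2-SVP. The optimised saddle point gives a barrier in electronic energy above the reactant at its lowest located minimum at B3LYP-D3(BJ)/def2-SVP in the gas phase that comes to 24.2 kcal/mol. The calculation then provides a barrier in electronic energy above the reactant at its lowest located minimum at M06-2X/6-311+G(d,p)//B3LYP-D3(BJ)/def2-SVP in the gas phase that comes to 29.8 kcal/mol. The remaining single point provides a barrier in electronic energy above the reactant at its lowest located minimum at ωB97X-D/def2-TZVP//B3LYP-D3(BJ)/def2-SVP in the gas phase that comes to 27.6 kcal/mol.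

What of the overall energy change of the step? The optimised minima give a reaction energy in electronic energy between the separate, relaxed molecules of the two sides at B3LYP-D3(BJ)/def2-SVP in the gas phase that comes to -30.1 kcal/mol. The single points on those minima supply a reaction energy in electronic energy between the separate, relaxed molecules of the two sides at M06-2X/6-311+G(d,p)//B3LYP-D3(BJ)/def2-SVP in the gas phase that comes to -27.7 kcal/mol and a reaction energy in electronic energy between the separate, relaxed molecules of the two sides at ωB97X-D/def2-TZVP//B3LYP-D3(BJ)/def2-SVP in the gas phase that comes to -27.0 kcal/mol.

That leaves the distance of each single point from the level of the optimisation, taken in the same order. For the barrier of this step, going from B3LYP-D3(BJ)/def2-SVP to M06-2X/6-311+G(d,p)//B3LYP-D3(BJ)/def2-SVP, in electronic energy in the gas phase, raises the barrier, counted from the reactant at its lowest located minimum, by 5.5 kcal/mol. Then, going from B3LYP-D3(BJ)/def2-SVP to ωB97X-D/def2-TZVP//B3LYP-D3(BJ)/def2-SVP, in electronic energy in the gas phase, raises the barrier, counted from the reactant at its lowest located minimum, by 3.4 kcal/mol.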